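`CO[C:5](=[CH2:8])[O:2][CH2:7][C:1](c1ccoc1)=[CH2:4]>>CO[C:5]([CH2:8][CH2:4][C:1](c1ccoc1)=[CH2:7])=[O:2]`

`CO[C:5](=[CH2:8])[O:2][CH2:7][C:1](C(=O)N(C)C)=[CH2:4]>>CO[C:5]([CH2:8][CH2:4][C:1](C(=O)N(C)C)=[CH2:7])=[O:2]`

Each of the two reactions drawn here, read from left to right, is a Claisen-type [3,3]-sigmatropic rearrangement of an allyl vinyl or allyl aryl ether, sulfide or amine.

The single change between the two structures is the group on C1. In the 3-furyl member this group is a furan ring of five atoms, four carbons and one oxygen, attached through a carbon that is not next to the ring oxygen. In the dimethylcarbamoyl member it is an amide group: a carbonyl carbon attached directly, bearing a nitrogen with two methyl groups. The rest of each reactant is an ether in which O2 links two fragments. On one side stands C5, double-bonded to the methylene end C8 and carrying a methoxy group; on the other stands the methylene C7, bonded to C1, which is double-bonded to the methylene end C4. In both reactions C8-C4 forms and O2-C7 breaks. C5-O2 rises to a double bond, and so does C7-C1. C8-C5 drops to a single bond, and so does C1-C4. C1 keeps the same three neighbours throughout, and it stands next to both C7 and C4, the atoms at which a bond breaks and a bond forms. Each product is a methyl ester with C5 as its carbonyl carbon; a chain of C8 and C4 joins that carbon to C1, which carries the changed group and the methylene end C7.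

Each structure is the one optimised at B3LYP-D3(BJ)/def2-SVP, whatever the level of its energy; gaps of 1.0 kcal/mol or less are left uncalled; electronic energy and the gas phase apply to every barrier here; for either member a barrier is the height above the reactant at its lowest located minimum.

At B3LYP-D3(BJ)/def2-SVP the barrier is 20.9 kcal/mol for the 3-furyl member and 18.0 kcal/mol for the dimethylcarbamoyl member: the dimethylcarbamoyl member has the lower barrier, by 2.9 kcal/mol.

At ωB97M-V/def2-TZVP one finds a barrier of 25.1 kcal/mol for the 3-furyl member and of 21.8 kcal/mol for the dimethylcarbamoyl member; between the two lies a gap of 3.3 kcal/mol, the dimethylcarbamoyl member being the lower.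

With the change of level the 3-furyl member's barrier moves by +4.2 kcal/mol and the dimethylcarbamoyl member's by +3.8 kcal/mol: the gap (the dimethylcarbamoyl member's barrier less the 3-furyl member's) goes from -2.9 kcal/mol to -3.3 kcal/mol and so moves by 0.4 kcal/mol.

For the 1,459 pairs counted in this class, which 1,490 reactions make up, 6.2 kcal/mol is the median size of a barrier's move and 0.5 kcal/mol that of a gap's; eight of ten gaps move by 1.1 kcal/mol or less; where the gap is called at B3LYP-D3(BJ)/def2-SVP, in 841 pairs, the order holds at ωB97M-V/def2-TZVP in 701, turns in 2 and is too close to call in 138; this pair is among those counted.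

Should a further pair of this class come up, take the gap at B3LYP-D3(BJ)/def2-SVP as the estimate of the gap at ωB97M-V/def2-TZVP, usually to within 1.1 kcal/mol; a single barrier is another matter: its median move, 6.2 kcal/mol, is at least twice the gap's, 0.5 kcal/mol; how true either level is lies outside these numbers.

Worked on this pair: a move of 0.4 kcal/mol, within the allowance of 1.1 kcal/mol; and the order stands: the lower barrier is the dimethylcarbamoyl member's at B3LYP-D3(BJ)/def2-SVP and at ωB97M-V/def2-TZVP.

How often such an estimate holds was counted on some computed cases of the class; for further cases it may hold less often.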